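Structures first. One molecule is `[Cl:2][C:6][Cl:8]`. C6 carries Cl2 and Cl8 and no other atom. It has no hydrogen. The other molecule is `CC(C)(c1ccc(Br)cc1)[C:9]#[CH:7]`. C7 and C9 are joined by a triple bond. C7 is the terminal carbon of that alkyne and bears one hydrogen. C9 is the inner carbon. It bears a quaternary carbon, and that carbon holds two methyl groups and a para-bromophenyl ring. The two ends of the triple bond carry different groups. The whole step as drawn is `[Cl:2][C:6][Cl:8].CC(C)(c1ccc(Br)cc1)[C:9]#[CH:7]>>CC(C)(c1ccc(Br)cc1)[C:9]1=[CH:7][C@:6]1([Cl:2])[Cl:8]`. As drawn, from left to right, this step is an addition of a singlet carbene to an alkyne (a cyclopropene forms).

Now I count. Two bonds form: C6-C7 and C6-C9. Both start at C6. The drawn C7-C9 is triple on the left and double on the right. No bond breaks as drawn. In the product C6 still holds Cl2 and Cl8, C7 still holds its hydrogen, and C9 still holds the quaternary carbon. The product has a three-membered ring. The methyl groups, the benzene ring and the bromine stay as drawn. I commit to that count and turn to the path.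

I need the ground rules before any energy. The level is B3LYP-D3(BJ)/def2-SVP in the gas phase and the energies are given in electronic energy, unless something else is named; a barrier is counted from the complex of the two partners. Charges are IAO charges and bond orders are Wiberg bond orders in the IAO basis. The atoms to look at are C6, C7 and C9. At 25% of the stretch of the path in which the bonds change the electronic energy at B3LYP-D3(BJ)/def2-SVP in the gas phase is 3.2 kcal/mol above the complex of the two partners, with C6-C7 at 2.71 Å (bond order 0.17), C6-C9 at 2.34 Å (0.16).

Where does the transition state lie? The transition state lies at 35% of the stretch of the path in which the bonds change. How do I class it? Judged by how far the bond changes have come, the transition state is early. I write down the shape of the path too. The path has a single stage.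

How high is that transition state? The calculation gives a barrier in electronic energy above the complex of the two partners at B3LYP-D3(BJ)/def2-SVP in the gas phase that comes to 3.6 kcal/mol. Beside it stands a barrier in electronic energy above the complex of the two partners at ωB97M-V/def2-TZVP//B3LYP-D3(BJ)/def2-SVP in the gas phase that comes to 7.1 kcal/mol. I keep both numbers and go on toward the product end.

I look at C6-C7 and C6-C9 again. At 97% of the stretch of the path in which the bonds change the electronic energy at B3LYP-D3(BJ)/def2-SVP in the gas phase is 46.3 kcal/mol below the complex of the two partners, with C6-C7 at 1.71 Å (bond order 0.89), C6-C9 at 1.45 Å (1.01). The point at 97% of that stretch is not the path's end: its energy stands 21.0 kcal/mol above the minimum at the product end of the path. The calculation finds a reaction energy of -67.3 kcal/mol in electronic energy between the minima at the two ends of the path at B3LYP-D3(BJ)/def2-SVP in the gas phase.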